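`CC[C:3]#[N+:9][CH-:8][C:2](C(F)(F)F)=[CH2:7]`

An ethyl group sits on C3 and a trifluoromethyl group on C2 in the reaction `CC[C:3]#[N+:9][CH-:8][C:2](C(F)(F)F)=[CH2:7]>>CC[C:3]1=[N:9][CH:8]=[C:2](C(F)(F)F)[CH2:7]1`. C3 is triply bonded to N9, which carries the formal positive charge. C8 bears one hydrogen and the formal negative charge and links N9 to C2, while C7 is a methylene end doubly bonded to C2. The step drawn here, read from left to right, is a 1,5-electrocyclisation of a C-vinyl nitrile ylide. C3-C7 is the one bond that forms. The ring of the product has five atoms: C3, N9, C8, C2 and C7. As drawn, C3-N9 drops to a double bond, C2-C7 drops to a single bond and C8-C2 rises to a double bond.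

How far apart are C3 and C7 at the saddle point, and how much of the new bond exists there? What happens meanwhile to the bonds of the chain between them? Does charge move between the two ends of the new bond? By bond order is meant the Wiberg bond order in the IAO basis, by charge the IAO charge, at B3LYP-D3(BJ)/def2-SVP. The calculation finds C3-C7 at 2.44 Å at the transition state, with a C3-C7 bond order of 0.33. The finished ring has C3-C7 at 1.51 Å at the product end of the path. C3-C7 has covered 25% of the way to its product bond order at the transition state, and the transition state is early. Within the chain, the optimised structure has a C3-N9 bond order of 1.95 at the transition state and a C2-C7 bond order of 1.53. The other two chain bonds show a C8-C2 bond order of 1.32 and a C8-N9 bond order of 1.38. Along the path the bonds change in one stage. The ring-closing carbons carry these charges: C3 has -0.01 e on C3 at the reactant end of the path and 0.07 e on C3 at the transition state. Its partner has -0.30 e on C7 at the reactant end of the path and -0.33 e on C7 at the transition state.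

How high is the climb to this saddle point, and where does the step end? Energies are given in electronic energy at ωB97M-V/def2-TZVP//B3LYP-D3(BJ)/def2-SVP in the gas phase and a barrier is counted from the minimum at the reactant end of the path, unless something else is named. The climb comes out as a barrier of 10.4 kcal/mol at ωB97M-V/def2-TZVP//B3LYP-D3(BJ)/def2-SVP in the gas phase, in electronic energy, above the minimum at the reactant end of the path. The step ends with a -50.9 kcal/mol reaction energy at ωB97M-V/def2-TZVP//B3LYP-D3(BJ)/def2-SVP in the gas phase, in electronic energy, between the minima at the two ends of the path.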